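`C[Si](C)(C)C[SiH2:4][C:5](C)=[O:6]`

Take the bonds that have to be made and broken between Si4, C5 and O6 in this reaction: `C[Si](C)(C)C[SiH2:4][C:5](C)=[O:6]>>C[Si](C)(C)C[SiH2:4][O:6][C:5]C`. The step drawn here, read from left to right, is a 1,2-shift of silicon from carbon to oxygen in an acylsilane. Which bonds are they? Si4-O6 forms and Si4-C5 breaks, and in the same step C5-O6 drops to a single bond. What do you have on the left? A carbonyl group, C5 double-bonded to O6, with a methyl group on C5 and Si4 as its other neighbour. What sits on Si4? Two hydrogens and a methylene carbon, and that methylene carbon carries a second silicon with three methyl groups. And on the right? O6 now bridges Si4 and C5 through two single bonds. C5 has two neighbours, O6 and the methyl group, and no hydrogen: you are looking at a neutral carbene carbon. All barriers rest on electronic energies from B3LYP-D3(BJ)/def2-SVP; every barrier is taken from the reactant at its lowest located minimum; the geometries are those optimised in the gas phase, and a solvent model enters by single-point energies on them. For this step the calculation gives a barrier of 36.5 kcal/mol in the gas phase and of 36.7 kcal/mol in a conductor-like polarizable continuum model of acetonitrile: a change of +0.2 kcal/mol. With 105 steps of this class counted, eight of ten shifts lie from +0.2 kcal/mol to +1.7 kcal/mol, around a median of +1.0 kcal/mol; this step belongs to those counted and lies at the lower edge of that span. Where a further step of this class comes in, add 1.0 kcal/mol to the value in the gas phase, and the result estimates that step's barrier in the conductor-like model of acetonitrile; that estimate has a margin of 0.8 kcal/mol (so far does the span reach from its median); what the margin covers is the shift's spread among the counted steps, not a model's error; with 0.8 kcal/mol of margin on 1.0 kcal/mol, eight cases of ten share the sign of the shift, while its size runs from +0.2 kcal/mol to +1.7 kcal/mol. Worked through for this step, 36.5 kcal/mol plus 1.0 kcal/mol equals 37.5 kcal/mol; the barrier computed in the conductor-like model of acetonitrile is 36.7 kcal/mol; the two lie 0.8 kcal/mol apart, inside the margin; had nothing been added, only 0.2 kcal/mol would lie between the two: this step is served better without the rule. This step's gas-phase barrier is better taken from ωB97M-V/def2-TZVP, which on the same geometries gives 28.8 kcal/mol.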